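We stand at the reactant end of the path, with the two molecules on the board as drawn: `C[C:2]#[N+:9][S-:4].CO/[CH:1]=[CH:3]/C=O>>CO[C@H:1]1[S:4][N:9]=[C:2](C)[C@@H:3]1C=O`. The step drawn here, read from left to right, is a 1,3-dipolar cycloaddition of a nitrile sulfide to an alkene.

Let us read the left side slowly. In `C[C:2]#[N+:9][S-:4]` the chain runs from a methyl group through C2 and N9 to S4. C2 and N9 are joined by a triple bond, N9 carries the positive formal charge and S4 the negative one. In `CO/[CH:1]=[CH:3]/C=O` C1 and C3 share a double bond. C1 bears the methoxy group, and C3 bears the formyl group. Each of these two carbons carries one hydrogen.

Now the right side. `CO[C@H:1]1[S:4][N:9]=[C:2](C)[C@@H:3]1C=O` holds a five-membered ring and no formal charges. Going round that ring we meet C1, S4, N9, C2 and C3. N9 is joined to S4 on both sides of the arrow, and C1 and C3 are drawn on the right with their stereochemistry. The methyl group stays on C2, and the methoxy group and the formyl group stay on their carbons.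

We can count what has to happen from these drawings. Two bonds form, C2-C3 and S4-C1. C3-C1 drops to a single bond. C2-N9 stands as a triple bond on the left and as a double bond on the right.

How does the path run between these two drawings? The path runs in one stage.

We need a common footing for the numbers. Throughout, energies are given in electronic energy at B3LYP-D3(BJ)/def2-SVP in the gas phase, unless something else is named, and a barrier is counted from the complex of the two partners. For the bonds, bond orders are Wiberg bond orders in the IAO basis.

Let us put our eyes on the two pairs of atoms, C2 and C3, S4 and C1. At 1% of the stretch of the path in which the bonds change the electronic energy at B3LYP-D3(BJ)/def2-SVP in the gas phase is 4.8 kcal/mol above the complex of the two partners, with C2-C3 at 2.67 Å (bond order 0.04), S4-C1 at 2.94 Å (0.09).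

Where does the transition state lie? The transition state lies at 36% of the stretch of the path in which the bonds change, and judged by how far the bond changes have come, the transition state is early.

How high is that saddle point? In the calculation the climb comes out as a barrier of 12.4 kcal/mol in electronic energy above the complex of the two partners at B3LYP-D3(BJ)/def2-SVP in the gas phase, and beside it stands a barrier of 14.8 kcal/mol in electronic energy above the complex of the two partners at ωB97M-V/def2-TZVP//B3LYP-D3(BJ)/def2-SVP in the gas phase.

We go back to the same two pairs, C2 and C3, S4 and C1. At 100% of the stretch of the path in which the bonds change the electronic energy at B3LYP-D3(BJ)/def2-SVP in the gas phase is 17.3 kcal/mol below the complex of the two partners, with C2-C3 at 1.55 Å (bond order 0.93), S4-C1 at 2.05 Å (0.84). At 100% of that stretch the path is not yet at its end: the energy there lies 4.5 kcal/mol above the minimum at the product end of the path. The calculation gives a reaction energy in electronic energy between the minima at the two ends of the path at B3LYP-D3(BJ)/def2-SVP in the gas phase that comes to -21.8 kcal/mol. For steps of this kind the more reliable ωB97M-V/def2-TZVP puts the reaction energy about 10 kcal/mol lower than B3LYP-D3(BJ)/def2-SVP does, which would make it about -32 kcal/mol for this step.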